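What is the barrier of the step `COC(=O)C[C:7]#[N+:2][S-:9].COC(=O)[C:1]#[N:6]>>COC(=O)C[c:7]1[n:2][s:9][c:1](C(=O)OC)[n:6]1`, and in which kinds of energy can that one saddle point be quoted?

The bonds to be made are C7-N6 and S9-C1; the drawing marks none as broken outright. C7 and N2 start out joined by a triple bond, with the positive formal charge on N2 and the negative one on S9. C1 and N6 are likewise joined by a triple bond, and C1 carries an ester group. The new bonds link these two units, so a ring closes through S9, C1, N6, C7 and N2.

As drawn, from left to right, this step is a 1,3-dipolar cycloaddition of a nitrile sulfide to a cyano group.

How high is the saddle point above the two starting molecules? How far does that number move from one kind of energy to the next?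

For the energies, unless something else is named, barriers are counted from the separated molecules and given in electronic energy, in the gas phase, at ωB97M-V/def2-TZVP//B3LYP-D3(BJ)/def2-SVP. The starting value is a barrier of 2.6 kcal/mol above the separated molecules, in electronic energy at ωB97M-V/def2-TZVP//B3LYP-D3(BJ)/def2-SVP in the gas phase.

The zero-point term comes in first, and the calculation then places the saddle point at a barrier of 3.4 kcal/mol above the separated molecules, in electronic energy with zero-point energy at ωB97M-V/def2-TZVP//B3LYP-D3(BJ)/def2-SVP in the gas phase. Going from electronic energy to electronic energy with zero-point energy at B3LYP-D3(BJ)/def2-SVP in the gas phase moves the barrier, counted from the separated molecules, by 0.8 kcal/mol: the two values count as about the same.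

Enthalpy is the next kind, with a barrier of 3.1 kcal/mol above the separated molecules, in enthalpy at ωB97M-V/def2-TZVP//B3LYP-D3(BJ)/def2-SVP in the gas phase. Going from electronic energy to enthalpy at B3LYP-D3(BJ)/def2-SVP in the gas phase moves the barrier, counted from the separated molecules, by 0.5 kcal/mol: the two values count as about the same.

Free energy is the following kind, and here the step has a barrier of 16.0 kcal/mol above the separated molecules, in free energy (harmonic, 1 atm) at ωB97M-V/def2-TZVP//B3LYP-D3(BJ)/def2-SVP in the gas phase. Going from electronic energy to free energy (harmonic, 1 atm) at B3LYP-D3(BJ)/def2-SVP in the gas phase raises the barrier, counted from the separated molecules, by 13.4 kcal/mol.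

The treatment of the low modes is a further choice, and it brings a barrier of 17.2 kcal/mol above the separated molecules, in free energy (low modes after Grimme, 1 atm) at ωB97M-V/def2-TZVP//B3LYP-D3(BJ)/def2-SVP in the gas phase.

The last choice is the standard state. The standard state of a free energy for dissolved species is the reference concentration to which every species is referred.

On that reference, the harmonic treatment brings a barrier of 14.1 kcal/mol above the separated molecules, in free energy (harmonic, 1 M) at ωB97M-V/def2-TZVP//B3LYP-D3(BJ)/def2-SVP in the gas phase. The low-mode treatment brings a barrier of 15.3 kcal/mol above the separated molecules, in free energy (low modes after Grimme, 1 M) at ωB97M-V/def2-TZVP//B3LYP-D3(BJ)/def2-SVP in the gas phase.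

Where does the step lead?

The step has a reaction energy of -55.4 kcal/mol between the minima at the two ends of the path, in electronic energy at ωB97M-V/def2-TZVP//B3LYP-D3(BJ)/def2-SVP in the gas phase.

The step also has a reaction energy of -47.8 kcal/mol between the minima at the two ends of the path, in electronic energy at B3LYP-D3(BJ)/def2-SVP in the gas phase.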